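`C[C:7]1(C)[CH:1]=[C:6](c2ccc(Br)cc2)[CH:8]=[CH:4][S:2]1`

How high is the barrier of this ring opening, and what margin do I keep on a further step of the same class?

Let us begin with the groups at the reacting atoms. Two methyl groups sit on C7, and a bromophenyl group sits on C6, with the bromine para to the bond that joins it to the ring. The whole drawing, with its labels, is `C[C:7]1(C)[CH:1]=[C:6](c2ccc(Br)cc2)[CH:8]=[CH:4][S:2]1>>C[C:7](C)=[CH:1]/[C:6](c1ccc(Br)cc1)=[CH:8]\[CH:4]=[S:2]`. The step drawn here, read from left to right, is a six-electron ring opening of a 2H-thiopyran, in which the bond from sulfur to the saturated ring carbon breaks, to an open-chain thiocarbonyl compound with a cis middle double bond.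

Now read the reactant along its ring. It is a six-membered ring of five carbons and one sulfur. S2 is bonded to C7 and C4 and carries no further group. C7 is the saturated ring carbon, joined by single bonds to S2 and C1. C1 bears one hydrogen and is double-bonded to C6. C6 is joined by a single bond to C8. C8 bears one hydrogen and is double-bonded to C4, which also bears one hydrogen.

The one bond that breaks is S2-C7, and no new bond appears between atoms that were apart. Along the ring, C7-C1 rises to a double bond, C1-C6 drops to a single bond, C6-C8 rises to a double bond, C8-C4 drops to a single bond, and S2-C4 rises to a double bond. The product is an open chain that runs C7, C1, C6, C8, C4, S2. In it S2 is a terminal thiocarbonyl sulfur bonded to C4 alone, and C7 is an alkene carbon at the other end of the chain.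

Both barriers count from the reactant at its lowest located minimum, at B3LYP-D3(BJ)/def2-SVP, with geometries and harmonic frequencies of that level, as an ideal gas at 298.15 K and 1 atm; in this class one molecule passes through the saddle point. The Gibbs free energy of activation is the electronic barrier plus the changes in zero-point energy and thermal enthalpy, plus the entropy term, which is minus the temperature times the change in entropy. This step's barrier: 23.6 kcal/mol in electronic energy, 21.9 kcal/mol in free energy; the correction is -1.7 kcal/mol. -0.5 kcal/mol is the entropy term by itself: translation and nearly all rotation of the single molecule carry through to the saddle point unchanged. In the 53 steps counted for this class the median correction is -1.6 kcal/mol, four in five from -2.2 kcal/mol to -1.4 kcal/mol; this step's correction lies inside that range. The rule to carry over: electronic barrier less 1.6 kcal/mol gives the barrier in free energy, within 0.6 kcal/mol for at least four in five counted steps. Here: 22.0 kcal/mol with the median correction, 21.9 kcal/mol by the calculation: 0.1 kcal/mol apart, inside the margin. This step's electronic barrier is better taken from ωB97M-V/def2-TZVP, which on the same geometries gives 32.0 kcal/mol.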